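`c1cncc(-c2ccc[c:5]([N:9]=[N+:8]=[N-:1])[n:6]2)c1>>c1cncc(-c2ccc[c:5]3[n:9][n:8][n:1][n:6]23)c1`

`c1cc(-c2ccoc2)[n:6][c:5]([N:9]=[N+:8]=[N-:1])c1>>c1cc(-c2ccoc2)[n:6]2[n:1][n:8][n:9][c:5]2c1`

The two reactions drawn here belong to one class: read from left to right, each is an azide-tetrazole ring closure.

A single group separates the two structures: the 3-pyridyl member carries a six-membered ring with one nitrogen, and the 3-furyl member carries a five-membered ring with one oxygen in the same position. Each of these rings is joined through a carbon that is separated from its heteroatom by one further carbon.

The rest of the reactant is common to both members. It is a six-membered aromatic ring of five carbons and one nitrogen, N6. An azide group stands on C5, the ring carbon bonded to N6. Its chain runs from N9, bonded to C5, through N8, which bears a formal positive charge, to the terminal N1, which bears a formal negative charge.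

The varied group stands on the other ring carbon bonded to N6, so it is next to an atom that gains a bond. None of its own atoms gains a bond or has one broken.

In both reactions the terminal N1 bonds to the ring nitrogen: N6-N1 forms, and no bond breaks as drawn. This closes a five-membered ring of C5, N9, N8, N1 and N6. Each product is a neutral bicycle without formal charges, in which a tetrazole ring shares the C5-N6 bond with the six-membered ring, and the varied group remains on its carbon.

The zero of both barriers is the reactant at its lowest located minimum; both levels use one set of geometries, optimised at B3LYP-D3(BJ)/def2-SVP; two barriers that lie 1.0 kcal/mol or less apart count as too close to call; the barriers are given in electronic energy, in the gas phase.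

At B3LYP/def2-SVP the barrier is 21.9 kcal/mol for the 3-pyridyl member and 20.7 kcal/mol for the 3-furyl member; between the two lies a gap of 1.2 kcal/mol, the 3-furyl member being the lower.

At B3LYP-D3(BJ)/def2-SVP the calculation gives 20.8 kcal/mol for the 3-pyridyl member and 19.6 kcal/mol for the 3-furyl member; between the two lies a gap of 1.2 kcal/mol, the 3-furyl member being the lower.

With the change of level the 3-pyridyl member's barrier moves by -1.1 kcal/mol and the 3-furyl member's by -1.1 kcal/mol: taken as the 3-furyl member's barrier less the 3-pyridyl member's, the gap is -1.2 kcal/mol before the change and after, the same to the tenth.

For the 424 pairs counted in this class, which 368 reactions make up, the median size of a barrier's move is 0.6 kcal/mol, that of a gap's move 0.1 kcal/mol; 0.1 kcal/mol or less is the move of eight gaps in ten; among the 86 pairs with a called gap at B3LYP/def2-SVP the order is the same at B3LYP-D3(BJ)/def2-SVP for 79, the other way round for none and too close to call for 7; the count takes in this pair too.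

Where a further pair of the class comes in, the gap at B3LYP/def2-SVP carries over to B3LYP-D3(BJ)/def2-SVP as it is, within 0.1 kcal/mol in eight cases of ten; a single barrier is another matter: its median move, 0.6 kcal/mol, is at least twice the gap's, 0.1 kcal/mol; these numbers leave aside how near either level comes to the truth.

Here the gap moves by 0.0 kcal/mol, which is within the allowance of 0.1 kcal/mol; the 3-furyl member has the lower barrier at B3LYP/def2-SVP and at B3LYP-D3(BJ)/def2-SVP alike: the order holds.

How often such an estimate holds was counted on some computed cases of the class; for further cases it may hold less often.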